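`o1[cH:3][cH:7][cH:9][cH:5]1.C[C:8]([N+](=O)[O-])=[CH2:2]>>C[C@:8]1([N+](=O)[O-])[C@H:5]2O[C@H:3]([CH:7]=[CH:9]2)[CH2:2]1`

`o1[cH:3][cH:7][cH:9][cH:5]1.C[C:8](C=O)=[CH2:2]>>C[C@@:8]1(C=O)[C@@H:5]2O[C@@H:3]([CH:7]=[CH:9]2)[CH2:2]1`

As drawn, from left to right, either reaction is a Diels-Alder reaction.

The single change between the two structures is the group on C8: the nitro member carries a nitro group there, the formyl member a formyl group. The rest of the drawing is shared. The diene in both is furan, a five-membered ring of one oxygen and four carbons, in which C3 and C5 are the carbons bonded to the oxygen and C3-C7 and C9-C5 are drawn double. The dienophile in both is an alkene with the double bond C2-C8: C2 is a methylene end, and C8 holds a methyl group beside the nitro or formyl group. Two bonds form, C3-C2 and C5-C8. No bond breaks. C3-C7 drops to a single bond, C9-C5 drops to a single bond, C2-C8 drops to a single bond, and C7-C9 rises to a double bond. The group that differs sits on a reacting atom: C8 is one end of the new bond C5-C8. Each product has a new six-membered carbon ring, running C3, C7, C9, C5, C8, C2, with the oxygen as a bridge between C3 and C5. In it C8 is bonded to four carbons or, in the nitro member, to three carbons and a nitrogen.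

Both media are asked on one set of geometries, optimised in the gas phase; at 1.0 kcal/mol or less a gap counts as too close to call; a barrier means, for both members, the height above the separated molecules; the barriers are told in electronic energy, all of them at B3LYP-D3(BJ)/def2-SVP. The members are compared by their exo transition states, and the endo ones are left out.

In the gas phase, the nitro member has a barrier of 15.2 kcal/mol and the formyl member one of 17.4 kcal/mol; between the two lies a gap of 2.2 kcal/mol, the nitro member being the lower.

In a conductor-like polarizable continuum model of toluene the calculation gives 14.0 kcal/mol for the nitro member and 16.4 kcal/mol for the formyl member; the nitro member's is the lower by 2.4 kcal/mol.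

Between the gas phase and the conductor-like model of toluene the two barriers move by -1.2 kcal/mol (the nitro member) and -1.0 kcal/mol (the formyl member): the gap (the formyl member's barrier less the nitro member's) goes from +2.2 kcal/mol to +2.4 kcal/mol and so moves by 0.2 kcal/mol.

With 3,493 pairs of 3,736 reactions of this class counted, a gap moves by 0.2 kcal/mol in the median where a barrier moves by 0.4 kcal/mol (sizes alone), and by 0.5 kcal/mol or less in eight pairs of ten; counted over the 2,041 pairs whose gap is called in the gas phase: the same order in the conductor-like model of toluene in 1,891, the other order in none, too close to call in 150; this pair is among those counted.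

Turning to a further pair of the class, the gap in the conductor-like model of toluene is estimated as the gap in the gas phase, plus or minus 0.5 kcal/mol in eight cases of ten; a barrier by itself moves by 0.4 kcal/mol in the median, at least twice as far as a gap (0.2 kcal/mol); none of these numbers says how accurate the continuum model is.

This pair's own move of the gap, 0.2 kcal/mol, lies within the 0.5 kcal/mol of eight in ten; and the order stands: the lower barrier is the nitro member's in the gas phase and in the conductor-like model of toluene.

How often such an estimate holds was counted on some computed cases of the class; for further cases it may hold less often.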